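Student: In this rearrangement the acetyl group ends up on another carbon, so what happens along the way, and how high is the climb?

Tutor: Let us begin at the reactant end, with every bond still as drawn. The reactant is `C[C:4](=O)[CH:2](C)/[C:1](C)=[C:9](/C)N`. C4 is the carbonyl carbon of the acetyl group, and it is bonded to C2, a carbon that carries a hydrogen and a methyl group. C2 is bonded to C1, and C1 is double-bonded to C9, the carbon that bears the amino group and a methyl group. Now read the product, `C[C:4](=O)[C:9](C)(N)/[C:1](C)=[CH:2]/C`. There C4 is attached to C9, and the double bond stands between C1 and C2. The whole change reads `C[C:4](=O)[CH:2](C)/[C:1](C)=[C:9](/C)N>>C[C:4](=O)[C:9](C)(N)/[C:1](C)=[CH:2]/C`.

From the two drawings the list of changes can be written down. C4-C9 forms. C2-C4 breaks. C2-C1 rises to a double bond, and C1-C9 drops to a single bond. The acetyl carbon moves from one end of a chain of three carbons to the other end, and at the transition state the reacting atoms C4, C2, C1 and C9 make up a ring of four atoms.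

The drawings leave several things open. Do the old bond and the new bond change together, or one after the other? Where on the path does the transition state lie? How high is the barrier?

Two conventions are needed for what comes next. For the bonds, by bond order is meant the Wiberg bond order in the IAO basis. For the energies, energies are given in electronic energy at B3LYP-D3(BJ)/def2-SVP in the gas phase, unless something else is named, and a barrier is counted from the minimum at the reactant end of the path.

Now we walk along the path, keeping our eyes on C4 and its two partners, C2 and C9. How tightly does each of them hold the acetyl carbon at a point on the reactant side? In the calculation, 25% into the stretch of the path in which the bonds change, the electronic energy at B3LYP-D3(BJ)/def2-SVP in the gas phase stands at 47.8 kcal/mol above the minimum at the reactant end of the path; C4-C9 is 2.36 Å long (bond order 0.15), C2-C4 is 1.86 Å long (0.65).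

Next comes the top of the path. Where is it? The computed path shows that the transition state comes at 45% of the stretch of the path in which the bonds change. The height of that point is a barrier of 58.2 kcal/mol in electronic energy above the minimum at the reactant end of the path at B3LYP-D3(BJ)/def2-SVP in the gas phase. On the same geometries, the second method gives a barrier of 62.8 kcal/mol in electronic energy above the minimum at the reactant end of the path at ωB97M-V/def2-TZVP//B3LYP-D3(BJ)/def2-SVP in the gas phase.

Beyond the top, look again at the same two distances and bond orders, now on the product side. What holds C4 there? According to the calculation, 76% into the stretch of the path in which the bonds change, the electronic energy at B3LYP-D3(BJ)/def2-SVP in the gas phase stands at 41.6 kcal/mol above the minimum at the reactant end of the path; C4-C9 is 1.84 Å long (bond order 0.68), C2-C4 is 2.47 Å long (0.11).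

That leaves your question about the sequence of the two bonds. Each bond has a point at which its own change is midway, and those points can be set side by side. For the bond to C2, C2-C4 reaches half of its change at 35% of the stretch of the path in which the bonds change. For the bond to C9, C4-C9 reaches half of its change at 58% of that stretch. As for the sequence, along the path C4-C9 lags behind C2-C4.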